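`C[Se@@:6](=[O:8])[CH2:7][CH2:9]C(F)(F)C(F)(F)F`

Take the drawing atom by atom, as you would at the board. Start with Se6: it carries a methyl group, the oxygen O8, joined to it by a drawn double bond, and the carbon C7. C7 is a methylene carbon of the chain. Its neighbour C9 holds two hydrogens, one of them named H9, and the pentafluoroethyl group. Now read the step: `C[Se@@:6](=[O:8])[CH2:7][CH2:9]C(F)(F)C(F)(F)F>>C[Se:6][OH:8].FC(F)(F)C(F)(F)[CH:9]=[CH2:7]`. The step drawn here, read from left to right, is a selenoxide syn elimination.

What do you have to change to get from left to right? H9-O8 forms, and H9-C9 and C7-Se6 break. Se6-O8 drops to a single bond, and C9-C7 rises to a double bond. On the right you find Se6 with its methyl group and O8, with the former H9 now sitting on O8; beside it stands the alkene, with the pentafluoroethyl group on C9. Notice that H9, C9, C7, Se6 and O8 make a closed circuit once the new bond is counted: at the transition state the reacting atoms form a ring of five atoms.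

That leaves open questions, and you will get each answer as we go. A word on vocabulary: by bond order is meant the Wiberg bond order in the IAO basis, by charge the IAO charge. Where on the path does the transition state lie? The transition state comes at 34% of the stretch of the path in which the bonds change. Do H9-C9 and H9-O8 change together, or one after the other? Along the path H9-C9 and H9-O8 change together. And C7-Se6: how does it compare with H9-O8 at the transition state? H9-O8 is further along than C7-Se6 at the transition state. The same question for H9-C9 against C7-Se6? H9-C9 is further along than C7-Se6 at the transition state.

Now the energies. What follows is electronic energy at B3LYP-D3(BJ)/def2-SVP in the gas phase wherever nothing else is named, with each barrier counted from the minimum at the reactant end of the path. How high is the barrier? The calculation gives a 16.9 kcal/mol barrier in electronic energy above the minimum at the reactant end of the path at B3LYP-D3(BJ)/def2-SVP in the gas phase. Beside it stands a 23.8 kcal/mol barrier in electronic energy above the minimum at the reactant end of the path at ωB97M-V/def2-TZVP//B3LYP-D3(BJ)/def2-SVP in the gas phase.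

Next, walk on past the transition state. Watch H9 between O8 and C9, and watch C7-Se6. 49% into the stretch of the path in which the bonds change, the electronic energy at B3LYP-D3(BJ)/def2-SVP in the gas phase stands at 11.0 kcal/mol above the minimum at the reactant end of the path; H9-O8 is 1.01 Å long (bond order 0.73), H9-C9 is 1.75 Å long (0.13), C7-Se6 is 2.50 Å long (0.31). Then stay with H9-O8, H9-C9 and C7-Se6 for one more stop on the path. 99% into that stretch the energy stands at 1.4 kcal/mol; H9-O8 is 0.98 Å long (bond order 0.83), H9-C9 is 2.11 Å long (0.04), C7-Se6 is 3.00 Å long (0.09). At 99% of that stretch the path is not yet at its end: the energy there lies 2.5 kcal/mol above the minimum at the product end of the path. The calculation closes with a reaction energy in electronic energy between the minima at the two ends of the path at B3LYP-D3(BJ)/def2-SVP in the gas phase that comes to -1.1 kcal/mol.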